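`O=[S@@:2]1[O:5][CH2:3][CH:7]=[CH:9][C@@H:8]1c1c(F)c(F)c(F)c(F)c1F`

Start at C8: it carries the pentafluorophenyl group and one hydrogen, and it is bonded to S2 on one side and to the alkene carbon C9 on the other. S2 carries an exocyclic oxygen as well as the ring oxygen O5. O5 leads on to C3, a methylene, and C3 is bonded to C7, the other alkene carbon. The aryl ring and its five fluorines take no part in the bond changes as drawn.

The whole step as drawn: `O=[S@@:2]1[O:5][CH2:3][CH:7]=[CH:9][C@@H:8]1c1c(F)c(F)c(F)c(F)c1F>>O=[S:2]=[O:5].Fc1c(F)c(F)c(/[CH:8]=[CH:9]\[CH:7]=[CH2:3])c(F)c1F`

The step drawn here, read from left to right, is a retro-hetero-Diels-Alder loss of sulfur dioxide from a sultine to a diene.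

Going round the reactant ring: S2, O5, C3, C7, C9, C8, six atoms, with one carbon-carbon double bond, between C7 and C9. S2 and C8 are both drawn as stereocentres. Two bonds break: C8-S2, which takes sulfur off the carbon bearing the aryl group, and C3-O5, which takes the ring oxygen off the methylene. The ring is opened in two places, and S2 goes off with O5 and the exocyclic oxygen as one molecule. O5-S2 rises to a double bond, giving sulfur dioxide. On the carbon side, C8-C9 rises to a double bond, C7-C3 rises to a double bond, and C9-C7 drops to a single bond. New in the organic product is an open chain of four carbons with two double bonds joined through C9-C7. C8 now bears the aryl group and its hydrogen, cis to C7 across the new double bond, and C3 is a methylene end with no oxygen on it. At the saddle point the reacting atoms form a ring of six atoms, and the shape is exo.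

Gas phase, electronic energies, barriers from the reactant at its lowest located minimum; the geometries come from B3LYP-D3(BJ)/def2-SVP.

At M06-2X/def2-TZVP this step's barrier is 28.3 kcal/mol, at ωB97M-V/def2-TZVP 29.3 kcal/mol: a move by +1.0 kcal/mol.

That move has a median of -0.1 kcal/mol in its class (82 steps computed alike) and runs from -0.9 kcal/mol to +0.4 kcal/mol in eight of ten: this step lies over the upper end of that span.

The class's median move, -0.1 kcal/mol, is small: what counts on a next step of this class computed alike is the allowance: the barrier at M06-2X/def2-TZVP with the median added came within 0.8 kcal/mol of the barrier at ωB97M-V/def2-TZVP in eight of ten or more of these steps.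

For this step the sum is 28.2 kcal/mol and the barrier at ωB97M-V/def2-TZVP 29.3 kcal/mol: 1.1 kcal/mol apart, outside the allowance; with nothing added the two barriers lie 1.0 kcal/mol apart; this step is one of the 82 steps counted.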